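`C[C:6](=[CH2:3])[CH2:5][B-:2](C)(C)[N+:1](C)=[CH2:9]`

Notes to self on this step. Start with the left-hand structure. C5 is a methylene bonded to B2, and B2 also carries two methyl groups and a formal negative charge. Next to C5 stands C6, which bears a methyl group and a double bond to the methylene C3. B2 is bonded to N1, and N1 carries a methyl group, a formal positive charge and a double bond to the methylene C9.

Written out, the step is `C[C:6](=[CH2:3])[CH2:5][B-:2](C)(C)[N+:1](C)=[CH2:9]>>C[C:6]([CH2:3][CH2:9][N:1](C)[B:2](C)C)=[CH2:5]`. The step drawn here, read from left to right, is a transfer of the allyl group from boron to the imine carbon within the adduct of an allylborane with an imine, over a ring of six, giving an aminoborane.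

Now the right-hand side. C9 is a methylene bonded to both C3 and N1. N1 carries its methyl group and B2, and B2 has its two methyl groups and three bonds in all. C5 is a methylene double-bonded to C6. Neither N1 nor B2 has a formal charge there.

Reading the two sides against each other, C3-C9 forms and C5-B2 breaks. C3-C6 drops to a single bond, C6-C5 rises to a double bond, and N1-C9 drops to a single bond. B2-N1 is drawn single on both sides. The reacting atoms C3, C6, C5, B2, N1 and C9 make a ring of six. What the drawing leaves open is the height of the climb and the place of the transition state on the path.

For the numbers below, what follows is electronic energy at B3LYP-D3(BJ)/def2-SVP in the gas phase, with each barrier counted from the minimum at the reactant end of the path, wherever nothing else is named. Also, by bond order is meant the Wiberg bond order in the IAO basis.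

Look at C3-C9 and C5-B2 on the way up: at 25% of the stretch of the path in which the bonds change, the electronic energy at B3LYP-D3(BJ)/def2-SVP in the gas phase is 2.6 kcal/mol above the minimum at the reactant end of the path, with C3-C9 at 2.27 Å (bond order 0.30), C5-B2 at 1.78 Å (0.69).

Where does the transition state lie? The transition state is reached at 30% of the stretch of the path in which the bonds change. How does that position rank? Early or late is judged here by the bond orders: on average the two forming and breaking bonds have come 28% of their way at the transition state (early under 40%, late over 60%), which makes it early; the place on the way, in per cent of the stretch, is a second measure. In the calculation, the ring of six is a chair at the transition state.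

How high is that saddle point? The climb comes out as a 2.8 kcal/mol barrier at B3LYP-D3(BJ)/def2-SVP in the gas phase, in electronic energy, above the minimum at the reactant end of the path. Next to it, the calculation has a 5.5 kcal/mol barrier at ωB97M-V/def2-TZVP//B3LYP-D3(BJ)/def2-SVP in the gas phase, in electronic energy, above the minimum at the reactant end of the path. The path runs in one stage.

Back to C3-C9 and C5-B2: at 52% of the stretch of the path in which the bonds change, the electronic energy at B3LYP-D3(BJ)/def2-SVP in the gas phase is 3.2 kcal/mol below the minimum at the reactant end of the path, with C3-C9 at 1.85 Å (bond order 0.73), C5-B2 at 2.00 Å (0.40).

At 52% of that stretch the path is not yet at its end: the energy there lies 24.2 kcal/mol above the minimum at the product end of the path. The step as drawn comes out with a -27.4 kcal/mol reaction energy at B3LYP-D3(BJ)/def2-SVP in the gas phase, in electronic energy, between the minima at the two ends of the path.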